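`Fc1c(F)c(F)c([C:1]#[N+:3][CH2-:5])c(F)c1F.CCN(C)[C:6]#[N:4]`

Notes for later: one saddle point, several barriers. Start with who sits where. In one reactant C1 bears a pentafluorophenyl ring and is bonded to N3, which carries the formal positive charge. N3 is also bonded to C5, a methylene end with the formal negative charge. In the other reactant C6 is the carbon of the cyano group, N4 is its nitrogen, and C6 bears an amine nitrogen with one ethyl and one methyl group on it.

The reaction as drawn: `Fc1c(F)c(F)c([C:1]#[N+:3][CH2-:5])c(F)c1F.CCN(C)[C:6]#[N:4]>>CCN(C)[C:6]1=[N:4][CH2:5][N:3]=[C:1]1c1c(F)c(F)c(F)c(F)c1F`. As drawn, from left to right, this step is a 1,3-dipolar cycloaddition of a nitrile ylide to a cyano group. Two bonds form, C1-C6 and C5-N4. C6-N4 and C1-N3 are each drawn triple on the left and double on the right. The product contains a five-membered ring with two nitrogens in it.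

What is open: how high is the barrier of this step, from which starting point is it counted, and how far does the number move when the level changes?

Here the level is ωB97M-V/def2-TZVP//B3LYP-D3(BJ)/def2-SVP in the gas phase, energies are told in electronic energy and a barrier is measured from the separated molecules, save where something else is named. For this step the calculation finds a barrier that comes to 7.1 kcal/mol above the separated molecules, in electronic energy at ωB97M-V/def2-TZVP//B3LYP-D3(BJ)/def2-SVP in the gas phase. That zero is one of two. The two partners also form a complex, the minimum at the reactant end of the path, and the count can start there. From that complex the saddle point carries a barrier that comes to 15.6 kcal/mol above the complex of the two partners, in electronic energy at ωB97M-V/def2-TZVP//B3LYP-D3(BJ)/def2-SVP in the gas phase. How far apart do the two zeros lie at the level of the geometries? Counted from the complex of the two partners the barrier in electronic energy at B3LYP-D3(BJ)/def2-SVP in the gas phase is 10.8 kcal/mol higher than counted from the separated molecules. Keep basis-set superposition in mind: with a double-zeta basis, partners that sit close use each other's basis functions, so the complex and the saddle point both come out a few kcal/mol too low relative to the separated molecules.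

Now the level. Keep one set of structures and change only the energy method. What does each method give? One set of structures, the saddle point and the minima on both sides as optimised at B3LYP-D3(BJ)/def2-SVP, gives a barrier in electronic energy above the separated molecules in the gas phase of 5.1 kcal/mol at B3LYP-D3(BJ)/def2-SVP, 10.8 kcal/mol at B3LYP/6-31G(d), 7.1 kcal/mol at B3LYP-D3(BJ)/def2-TZVP and 7.1 kcal/mol at ωB97M-V/def2-TZVP. Two of those numbers are worth writing down as shifts against the level of the geometries. Set against B3LYP-D3(BJ)/def2-SVP, B3LYP/6-31G(d)//B3LYP-D3(BJ)/def2-SVP raises the barrier, counted from the separated molecules, by 5.7 kcal/mol; both barriers are in electronic energy in the gas phase. In the same way, set against B3LYP-D3(BJ)/def2-SVP, B3LYP-D3(BJ)/def2-TZVP//B3LYP-D3(BJ)/def2-SVP raises the barrier, counted from the separated molecules, by 2.0 kcal/mol; both barriers are in electronic energy in the gas phase.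

Last, where the step leads. The step has a -62.4 kcal/mol reaction energy between the minima at the two ends of the path, in electronic energy at ωB97M-V/def2-TZVP//B3LYP-D3(BJ)/def2-SVP in the gas phase. The step shows a -56.7 kcal/mol reaction energy between the minima at the two ends of the path, in electronic energy at B3LYP-D3(BJ)/def2-SVP in the gas phase.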